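`C[C@@H:8]1[CH:2]=[C:4](F)[CH2:9][S:1]1(=O)=O>>C/[CH:8]=[CH:2]/[C:4](F)=[CH2:9].O=[S:1]=O`

`C[C:4]1=[CH:2][C@@H:8](C)[S:1](=O)(=O)[CH2:9]1>>C[C:4](/[CH:2]=[CH:8]/C)=[CH2:9].O=[S:1]=O`

The two reactions drawn here belong to one class: read from left to right, each is a cheletropic loss of sulfur dioxide from a 3-sulfolene to a diene.

The two structures differ at one position: C4 carries a fluorine atom in the fluoro member and a methyl group in the methyl member. Each reactant is a five-membered ring holding a sulfonyl group. In both members the ring runs S1, C8, C2, C4, C9 and back to S1, with a double bond between C2 and C4, a methyl group on C8 and two hydrogens on C9. The bonds C8-S1 and C9-S1 break in the same step, and no bond between new partners forms. C2-C4 drops to a single bond, and C8-C2 and C4-C9 each rise to a double bond. The changed group stands on C4, which keeps its three neighbours; C4 is bonded to C9, whose bond to S1 breaks. The products are sulfur dioxide, holding S1 and its two oxygen atoms, and an open-chain diene that retains the group on C4, with the C8-C2 double bond drawn trans.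

Two barriers that lie 1.0 kcal/mol or less apart count as too close to call; the zero of both barriers is the reactant at its lowest located minimum; both media use one set of geometries, optimised in the gas phase; every barrier below is an electronic energy at B3LYP-D3(BJ)/def2-SVP. The fluoro member comes to a barrier of 18.2 kcal/mol in the gas phase, the methyl member to one of 19.8 kcal/mol; the gap is 1.6 kcal/mol, and the lower barrier is the fluoro member's. The fluoro member's barrier stands at 18.0 kcal/mol and the methyl member's at 20.1 kcal/mol in a conductor-like polarizable continuum model of acetonitrile: the two lie 2.1 kcal/mol apart, and the fluoro member has the lower barrier. With the change of medium the fluoro member's barrier moves by -0.2 kcal/mol and the methyl member's by +0.3 kcal/mol: the gap (the methyl member's barrier less the fluoro member's) goes from +1.6 kcal/mol to +2.1 kcal/mol and so moves by 0.5 kcal/mol. With 397 pairs of 293 reactions of this class counted, barriers move by 0.9 kcal/mol in the median, gaps by 0.7 kcal/mol, each taken without its sign; in eight of ten pairs the gap moves by 1.5 kcal/mol at most; among the 225 pairs with a called gap in the gas phase the order is the same in the conductor-like model of acetonitrile for 173, the other way round for 1 and too close to call for 51; this pair is among those counted. For a further pair of this class, the gap in the gas phase stands for the gap in the conductor-like model of acetonitrile, give or take 1.5 kcal/mol in eight cases of ten; the barriers themselves move somewhat further: 0.9 kcal/mol in the median against 0.7 kcal/mol, less than twice as far; these numbers are on the change of medium alone, not on how true the continuum model is. The gap of this pair moves by 0.5 kcal/mol, which lies within the 1.5 kcal/mol that covers eight cases of ten; the fluoro member has the lower barrier in the gas phase and in the conductor-like model of acetonitrile alike: the order holds.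

How often such an estimate holds was counted on some computed cases of the class; for further cases it may hold less often.

Outside that comparison, on the same geometries, the more reliable ωB97M-V/def2-TZVP gives gas-phase barriers of 31.2 kcal/mol for the fluoro member and 33.1 kcal/mol for the methyl member.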